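What did the forecaster think on seeing these structures, `c1c2nc([nH]c2ccc1)NCCN(CC)Cc1cccc([c:2]1[O-:9])Cl.C[CH2:3][Br:4]>>N(Cc1cccc([c:2]1[O:9][CH2:3]C)Cl)(CC)CCNc1[nH]c2c(n1)cccc2.[Br-:4]`? The forecaster pictured O9 attacking C3 with Br4 leaving on the far side. In kind, the step is a displacement of halide from an alkyl halide by an aryloxide.

Read the drawing with me. The ring carbon C2 bears O9, which carries the negative charge as drawn, and the two ring neighbours of C2 hold the chlorine and the methylene group of the side chain. In the bromoethane, C3 is the methylene carbon, and it bears Br4 and a methyl group. As drawn, O9-C3 forms and C3-Br4 breaks, in the same step.

How good a nucleophile is O9? The forecaster judged it a weak one. Its charge should be spread into the ring, and the chlorine should draw off further density. The flexible side chain might also reach O9 with its hydrogens, and that stabilisation should be partly given up as O9 turns toward C3. And the bromoethane? The methyl group on C3 should add a penalty of its own. The forecaster concluded that O9 should face a higher barrier than a small localised alkoxide would.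

What about the look of the transition state? The forecaster reasoned that a weak nucleophile and a good leaving group should give a fairly balanced one. It expected C3-Br4 to be well stretched and O9-C3 to remain clearly longer than its final length.

Now open the calculation. Both geometries and energies rest on a neural network potential, OrbMol v2. For everything below, energies are gas-phase free energy (Grimme's treatment of low modes, at 298 K and 1 atm), counted from the complex of both partners, save where noted.

How large is the barrier? The calculation arrives at a barrier of 21.6 kcal/mol. The blind guess of 19.0 kcal/mol for the barrier turned out 2.6 kcal/mol too low. A single initial conformer underlies the barrier.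

What do the bonds look like? First the terms: Wiberg bond orders and charges are those of GFN2-xTB. Look at an O9-C3 bond order of 0.35 at the transition state, beside a C3-Br4 bond order of 0.47 and a C2-O9 bond order of 1.24. Where has the charge gone? The substrate has given up charge at the saddle point, and the bromoethane has taken up charge at the transition state.

Now the lengths, beginning with the bond that breaks. You have C3-Br4 measuring 1.97 Å at the reactant end of the path and C3-Br4 measuring 2.52 Å in the transition state. The forecast of 2.40 Å for C3-Br4 proved 0.12 Å too short.

And the bond that forms? In the calculation you see O9-C3 measuring 1.45 Å at the path's product end and O9-C3 measuring 1.99 Å at the transition state. The forecast of 1.98 Å for O9-C3 came out 0.01 Å too short. The potential approximates ωB97M-V in def2-TZVPD.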